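`[BH3-:5][NH3+:2].COC[C:8](c1ccncc1)=[O:9]`

Same in both reactions: the partner `[BH3-][NH3+]`, the methoxymethyl arm on the ketone carbon C8, and the four bond changes as drawn. For the 4-pyridyl case the drawing is `[BH3-:5][NH3+:2].COC[C:8](c1ccncc1)=[O:9]>>[BH2:5][NH2:2].COC[C@@H:8](c1ccncc1)[OH:9]`. H5 moves from B5 to C8 and H2 moves from N2 to O9. Put by bonds: H5-C8 forms, H2-O9 forms, B5-H5 breaks, H2-N2 breaks. The ketone ends as the alcohol `COC[C@H](O)c1ccncc1`, and the partner ends as `BN`.

The one change is the ring on C8: `COC[C:8](=[O:9])c1ccncc1` against `COC[C:8](=[O:9])c1ccccc1Cl`. That ring sits directly on an atom that gains a bond. In the 2-chlorophenyl member, the chlorine stands on the ring carbon next to the one joined to C8. In the 4-pyridyl member, the ring nitrogen stands opposite that carbon.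

Open questions for later me: what does the swap do to the barrier? Does it touch the hydrogen arriving at C8? Does it touch the hydrogen arriving at O9, one atom further off? Do the charges on the reacting atoms differ? Where does each step end?

The level is ωB97M-V/def2-TZVP//B3LYP-D3(BJ)/def2-SVP in the gas phase and the energies are given in electronic energy, unless something else is named; a barrier is counted from the separated molecules. On the barrier, from the 4-pyridyl member to the 2-chlorophenyl member the barrier in electronic energy above the separated molecules at ωB97M-V/def2-TZVP//B3LYP-D3(BJ)/def2-SVP in the gas phase goes down by 2.1 kcal/mol, from 5.4 kcal/mol to 3.3 kcal/mol.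

Now the saddle points, and by bond order is meant the Wiberg bond order in the IAO basis, by charge the IAO charge, at B3LYP-D3(BJ)/def2-SVP. The varied group stands on C8. The bonds to ask about next are the two around H5. Here, B5-H5 and H5-C8 are about equally far along at the transition state of the 4-pyridyl member.

How does B5-H5 stand against the two bonds around H2? At the transition state of the 4-pyridyl member, B5-H5 is further along than H2-O9, and at the transition state of the 4-pyridyl member, B5-H5 is further along than H2-N2. For the other ring, at the transition state of the 2-chlorophenyl member, B5-H5 is further along than H2-O9, and B5-H5 is further along than H2-N2 at the transition state of the 2-chlorophenyl member.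

Then H2 itself, between N2 and O9. H2-O9 and H2-N2 are about equally far along at the transition state of the 4-pyridyl member, and at the transition state of the 2-chlorophenyl member, H2-N2 and H2-O9 are about equally far along.

Stepping back to the whole saddle point, the transition state is early in both members. Progress, charges and evenness go in one line: the two members are about the same in the mean share of their change in bond order that the four forming and breaking bonds have made, the charge on H2, the charge on N2, the charge on B5, the charge on H5, the charge on C8, the charge on O9 and the synchronicity, all at the transition state.

Now the end of the step: the reaction energy in electronic energy between the separate, relaxed molecules of the two sides at ωB97M-V/def2-TZVP//B3LYP-D3(BJ)/def2-SVP in the gas phase for the 4-pyridyl member, -24.8 kcal/mol, is higher than that for the 2-chlorophenyl member, -26.8 kcal/mol.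

Final check on the barrier, from the method of the geometries: the barrier in electronic energy above the separated molecules at B3LYP-D3(BJ)/def2-SVP in the gas phase for the 4-pyridyl member, 0.1 kcal/mol, is higher than that for the 2-chlorophenyl member, -3.7 kcal/mol.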